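In `COc1ccc([S@@:7](=O)[O:6][CH2:8][C:9]#[CH:2])cc1>>COc1ccc([S@:7](=O)([CH:2]=[C:9]=[CH2:8])=[O:6])cc1`, sulfur S7 carries a para-methoxyphenyl group, an unlabelled oxo oxygen and the ester oxygen O6; O6 is joined to the methylene carbon C8, C8 is joined to the alkyne carbon C9, and the triple bond runs from C9 to the terminal carbon C2, which bears one hydrogen. The step drawn here, read from left to right, is a [2,3] rearrangement of a propargyl sulfinate to an allenyl sulfone. The new bond is C2-S7, between the terminal alkyne carbon and the sulfur, and the bond that breaks is C8-O6, between the methylene carbon and the ester oxygen. O6-S7 rises to a double bond, which gives S7 two oxo oxygens in the product, and C9-C8 rises to a double bond. C2-C9, a triple bond in the reactant, is a double bond in the product, where C9 is the middle carbon of the allene, with two double bonds and no hydrogen. C2 there bears the sulfonyl group and one hydrogen, and C8 is a terminal methylene carbon with two hydrogens. At the saddle point the reacting atoms S7, O6, C8, C9 and C2 form a ring of five atoms. The zero of every barrier is the reactant at its lowest located minimum; nothing was optimised in a solvent model: the gas-phase geometries are kept, and the energy in such a model is computed on them as they are; every barrier here is an electronic energy at B3LYP-D3(BJ)/def2-SVP. In the gas phase this step's barrier is 31.7 kcal/mol; in a conductor-like polarizable continuum model of toluene it is 30.8 kcal/mol, a shift of -0.9 kcal/mol with the change of medium. Taking the 79 counted steps of the class together, the shifts centre on a median of -1.0 kcal/mol, with eight of ten inside -1.6 kcal/mol to -0.7 kcal/mol; this step is one of the counted; it lies within that span. As for a further step of this class, take 1.0 kcal/mol off the value in the gas phase, and the result estimates that step's barrier in the conductor-like model of toluene; the margin on that is 0.6 kcal/mol (so far does the span reach from its median); the margin speaks of the shift alone and leaves open whether the continuum model is right; with 0.6 kcal/mol of margin on 1.0 kcal/mol, eight cases of ten share the sign of the shift, while its size runs from -1.6 kcal/mol to -0.7 kcal/mol. Taking this step as the case, 31.7 kcal/mol less 1.0 kcal/mol is 30.7 kcal/mol; computed in the conductor-like model of toluene, the barrier is 30.8 kcal/mol, so that 0.1 kcal/mol lies between the two, inside the margin; had nothing been taken off, 0.9 kcal/mol would lie between the two.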